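`C[C:6](Cl)=[C:3]=O.CC(Cl)=[C:2]=[O:5]`

A methyl group and a chlorine atom sit on C6, and the same pair of groups sits on the carbon next to C2. C3 and C2 carry no substituent of their own: each is the central carbon of a chain, with a double bond to one carbon and a double bond to one oxygen. The two reactants are copies of one compound, and the labels mark different atoms in each. In `C[C:6](Cl)=[C:3]=O` the labelled atoms are C6 and C3, the two carbons of the chain; in `CC(Cl)=[C:2]=[O:5]` they are C2 and O5, the central carbon and its oxygen. The first copy enters the reaction at its carbon-carbon double bond and the second at its carbon-oxygen double bond. The whole change is written `C[C:6](Cl)=[C:3]=O.CC(Cl)=[C:2]=[O:5]>>C/C(Cl)=[C:2]1\[C@@:6](C)(Cl)[C:3](=O)[O:5]1`. Between the two copies, C6-C2 forms and C3-O5 forms, and in the same step C6-C3 drops to a single bond and C2-O5 drops to a single bond.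

The product has a four-membered ring of three carbons and one oxygen. Going round this ring in `C/C(Cl)=[C:2]1\[C@@:6](C)(Cl)[C:3](=O)[O:5]1`, the atoms are C2, C6, C3 and O5. C3 keeps its own oxygen as a carbonyl group, and with O5 as its ring neighbour it is the carbonyl carbon of a cyclic ester. C6 is now a ring carbon with four single bonds: to C2, to C3, to its methyl group and to its chlorine atom, and the drawing assigns it a definite configuration. C2 keeps a double bond to the carbon that bears the second methyl group and the second chlorine atom. That pair of groups stands outside the ring, on an exocyclic double bond whose geometry is also fixed in the drawing.

A card of this reaction's class is counted over 37 reactions that we have computed ourselves, each with a path that joins its two ends; each is, as drawn, a [2+2] cycloaddition of two ketenes to a 4-alkylidene beta-lactone (the diketene type); all of them pair two disubstituted ketenes. Energies are electronic energies at ωB97M-V/def2-TZVP//B3LYP-D3(BJ)/def2-SVP in the gas phase; a barrier counts from the separated molecules. The card's barriers have a median of 16.9 kcal/mol; eight of ten lie between 12.7 kcal/mol and 23.3 kcal/mol. With each member left out in turn, the median of the others misses its barrier by 3.6 kcal/mol on the mean and comes within two kcal/mol for 38% of them. This reaction's own estimate, made without it, is 16.8 kcal/mol. Computed for this reaction itself, the barrier is 17.5 kcal/mol. This barrier lies inside the span in which eight of ten of the card's barriers lie. At 0.7 kcal/mol too low, the estimate's miss is smaller than the card's mean error of 3.6 kcal/mol. At the saddle point, for C6-C2 eight of ten of the card's reactions have 1.76 Å to 2.11 Å, the card estimates 1.99 Å, and the calculation gives 1.95 Å; for C3-O5 eight of ten of the card's reactions have 2.18 Å to 2.48 Å, the card estimates 2.36 Å, and the calculation gives 2.32 Å. The saddle point is early, judged by how far the bond changes have come.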